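Two bonds have to be made in `[CH:2]#[N+:9][CH2-:1].C1CC1[CH:6]=[CH2:8]>>C1CC1[C@@H:6]1[CH:2]=[N:9][CH2:1][CH2:8]1`: C2-C6 and C1-C8. None has to be broken, as drawn. The alkene changes as well: C6-C8 drops to a single bond. In `[CH:2]#[N+:9][CH2-:1]` the chain of three atoms runs C2, N9, C1. C2 is the carbon on the triple bond, N9 carries the positive charge, and C1 is the methylene end with the negative charge. In `[CH2:8]=[CH:6]C1CC1` C6 is the alkene carbon that bears the three-membered ring, and C8 is the methylene end. So C2 joins C6, C1 joins C8, and the chain and the alkene close up into `[CH:2]1=[N:9][CH2:1][CH2:8][C@@H:6]1C1CC1`. That product has a five-membered ring holding one nitrogen, the old carbon-nitrogen triple bond is now a double bond, and the three-membered ring stays on C6 untouched.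

The step drawn here, read from left to right, is a 1,3-dipolar cycloaddition of a nitrile ylide to an alkene.

A barrier in a paper is always a barrier at some level, and I look for that level straight away. Here the saddle point and the minima on both sides were optimised at B3LYP-D3(BJ)/def2-SVP, and every other level is a single point on those structures. How high is the barrier at the geometry's own level? How much energy does the whole step give off? And how far do those numbers differ from one level to the next?

Unless something else is named, barriers are counted from the separated molecules and given in electronic energy, in the gas phase, at B3LYP-D3(BJ)/def2-SVP. Making these two bonds costs a barrier of 6.1 kcal/mol above the separated molecules, in electronic energy at B3LYP-D3(BJ)/def2-SVP in the gas phase. For the whole step, the calculation arrives at a -69.1 kcal/mol reaction energy between the separate, relaxed molecules of the two sides, in electronic energy at B3LYP-D3(BJ)/def2-SVP in the gas phase.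

Next is B3LYP/def2-SVP, the same name minus the dispersion term. Its single point gives a barrier of 11.9 kcal/mol above the separated molecules, in electronic energy at B3LYP/def2-SVP//B3LYP-D3(BJ)/def2-SVP in the gas phase. The whole step comes out as a -63.6 kcal/mol reaction energy between the separate, relaxed molecules of the two sides, in electronic energy at B3LYP/def2-SVP//B3LYP-D3(BJ)/def2-SVP in the gas phase. At B3LYP-D3(BJ)/def2-SVP, in electronic energy, the D3(BJ) dispersion term lowers the barrier, counted from the separated molecules, by 5.8 kcal/mol.

Then comes a different name altogether, with a new basis set as well: M06-2X/6-311+G(d,p). For the two new bonds that single point has a barrier of 7.5 kcal/mol above the separated molecules, in electronic energy at M06-2X/6-311+G(d,p)//B3LYP-D3(BJ)/def2-SVP in the gas phase. Over the whole step it has a -74.3 kcal/mol reaction energy between the separate, relaxed molecules of the two sides, in electronic energy at M06-2X/6-311+G(d,p)//B3LYP-D3(BJ)/def2-SVP in the gas phase. From B3LYP-D3(BJ)/def2-SVP to M06-2X/6-311+G(d,p)//B3LYP-D3(BJ)/def2-SVP the barrier, counted from the separated molecules, rises by 1.4 kcal/mol; both barriers are in electronic energy in the gas phase.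

The last single point gives a barrier of 5.0 kcal/mol above the separated molecules, in electronic energy at PBE0-D3(BJ)/def2-SVP//B3LYP-D3(BJ)/def2-SVP in the gas phase. For the step as a whole it gives a -79.5 kcal/mol reaction energy between the separate, relaxed molecules of the two sides, in electronic energy at PBE0-D3(BJ)/def2-SVP//B3LYP-D3(BJ)/def2-SVP in the gas phase. From B3LYP-D3(BJ)/def2-SVP to PBE0-D3(BJ)/def2-SVP//B3LYP-D3(BJ)/def2-SVP the barrier, counted from the separated molecules, falls by 1.1 kcal/mol; both barriers are in electronic energy in the gas phase.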